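`C[C:1](N[O:9][CH:5]=O)=[O:4]`

The bonds to make are C1-O9 and C5-O4, and the bond to break is C5-O9, all in `C[C:1](N[O:9][CH:5]=O)=[O:4]>>C[C:1]1([O:4][CH:5]=O)N[O:9]1`. Sorted by what happens to the bonds, this step stands with steps that start from one molecule, from two public data sets, recomputed alike, in which likewise two carbon-oxygen bonds form, a carbon-oxygen bond breaks and a carbon-oxygen double bond becomes a single bond. Membership goes by the changing bonds and by which of them share an atom, not by what else the molecule bears; the largest member has 10 non-hydrogen atoms. The starting material is a small open-chain molecule, an acetamide whose nitrogen carries a hydrogen and a formyloxy group. C1 is the amide carbon: it bears the methyl group, the nitrogen and a double bond to O4. O9 links the nitrogen to C5, and C5 is the formyl carbon, with its hydrogen and a double bond to its own oxygen. Seen from the formyl group, the step is a transfer from one oxygen to another: C5 passes from O9 to O4, the amide's carbonyl oxygen. C1-O4 drops to a single bond. At the saddle point the reacting atoms C1, O4, C5 and O9 form a ring of four atoms. The product is an oxaziridine, whose new ring of three atoms holds C1, the nitrogen and O9. C1 now has four single bonds, to the methyl group, the nitrogen, O9 and O4, and O4 joins it to the formyl carbon as a formate ester. The geometries come from B3LYP-D3(BJ)/def2-SVP; the barriers, electronic energies in the gas phase, count from the minimum at the reactant end of the path. This step's barrier reads 63.9 kcal/mol at M06-2X/def2-TZVP and 61.1 kcal/mol at ωB97M-V/def2-TZVP, a move by -2.8 kcal/mol. That move has a median of -3.0 kcal/mol in its class (72 steps computed alike) and runs from -3.9 kcal/mol to -2.4 kcal/mol in eight of ten: this step lies inside that span. With the median of the class added, the barrier at M06-2X/def2-TZVP met the one at ωB97M-V/def2-TZVP within 0.9 kcal/mol in eight of ten or more of the counted steps; the same sum and allowance serve for a next step computed alike. Taken as it is, this step's barrier at M06-2X/def2-TZVP misses the one at ωB97M-V/def2-TZVP by 2.8 kcal/mol; with the median added it reads 60.9 kcal/mol and misses by 0.2 kcal/mol: within the allowance. This step is itself among the 72 steps counted.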